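`CC(C)/[CH:6]=[S+:4]/[O-:9].C/[CH:3]=[CH:7]/C=O`

The bonds to be made are C6-C7 and O9-C3, in the reaction as drawn: `CC(C)/[CH:6]=[S+:4]/[O-:9].C/[CH:3]=[CH:7]/C=O>>CC(C)[C@H:6]1[S:4][O:9][C@H:3](C)[C@H:7]1C=O`. C6-S4 and C7-C3 each drop to a single bond. The step drawn here, read from left to right, is a 1,3-dipolar cycloaddition of a sulfine (a thiocarbonyl oxide) to an alkene. This sulfine has two forms, and this step starts from the one with the larger group on carbon across from the oxygen; its barrier and reaction energy count from that form alone. In the sulfine `CC(C)/[CH:6]=[S+:4]/[O-:9]`, C6 carries one hydrogen and an isopropyl group, and S4 stands between C6 and O9, with the formal positive charge on S4 and the formal negative charge on O9. In the alkene `C/[CH:3]=[CH:7]/C=O`, C3 carries a methyl group and one hydrogen, C7 carries a formyl group and one hydrogen, and the methyl and formyl groups stand trans across C7-C3. The product `CC(C)[C@H:6]1[S:4][O:9][C@H:3](C)[C@H:7]1C=O` is a saturated ring of five atoms, C6, S4, O9, C3 and C7, with S4 and O9 as neighbours and neither of them charged as drawn. Each of the three ring carbons is a stereocentre in the drawing, C6 with the isopropyl group, C3 with the methyl group and C7 with the formyl group. The transition state of this step is endo, with the formyl C=O s-trans to the reacting double bond C7-C3. The structures are the gas-phase ones throughout, and a solvent model is laid on them in single-point calculations; a barrier is counted from the separated molecules; the barriers told here are electronic energies, all at B3LYP-D3(BJ)/def2-SVP. The barrier of this step is 3.3 kcal/mol in the gas phase, 5.2 kcal/mol in a conductor-like polarizable continuum model of toluene; the shift with the change of medium is +1.9 kcal/mol. Looking at all 492 counted steps of this class, the same change of medium shifts the barrier by +1.3 kcal/mol in the median, and by +0.7 kcal/mol to +1.9 kcal/mol in eight of ten; this step belongs to those counted and lies at the upper edge of that span. As for a further step of this class, the barrier in the gas phase plus 1.3 kcal/mol serves as the estimate of the one in the conductor-like model of toluene; that estimate has a margin of 0.6 kcal/mol, the span's greatest distance from the median; what the margin covers is the shift's spread among the counted steps, not a model's error. For the step at hand, 3.3 kcal/mol plus 1.3 kcal/mol gives 4.6 kcal/mol, while the conductor-like model of toluene gives 5.2 kcal/mol, a distance of 0.6 kcal/mol, inside the margin; the barrier in the gas phase, left as it is, lies 1.9 kcal/mol from the value computed in the conductor-like model of toluene. The def2-SVP basis is too small for the bonds of oxidised sulfur. With the geometries unchanged, a better level, ωB97M-V/def2-TZVP, gives this step a gas-phase barrier of 15.2 kcal/mol.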